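The ring of atoms in which the bonds change can be read off the phenyl member of this series, drawn as `c1ccc(-[c:3]2[cH:9][cH:4]o[cH:5]2)cc1.FC(F)[CH:7]=[O:6]>>FC(F)[C@@H:7]1[C@@H:5]2O[C@@H:4]([CH:9]=[C:3]2c2ccccc2)[O:6]1`. Six atoms make up that ring at the transition state: C5, C3, C9 and C4 of the diene `c1ccc(-[c:3]2[cH:9][cH:4]o[cH:5]2)cc1`, and C7 and O6 of the aldehyde `[O:6]=[CH:7]C(F)F`. Two bonds form, C5-C7 and C4-O6. C4 and C5 are the two carbons bonded to the ring oxygen of the diene, and C7 and O6 are the two atoms of the aldehyde's carbon-oxygen double bond. As drawn, C5-C3, C9-C4 and C7-O6 each drop to a single bond, and C3-C9 rises to a double bond. In the product `FC(F)[C@H:7]1[O:6][C@@H:4]2[CH:9]=[C:3](c3ccccc3)[C@H:5]1O2` the ring oxygen remains bonded to both C4 and C5, and the difluoromethyl group stays on C7.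

Four dienes enter this reaction with the same aldehyde, and they differ in one place, the group on C3. Beside `c1ccc(-[c:3]2[cH:9][cH:4]o[cH:5]2)cc1` stand the bromo member `Br[c:3]1[cH:9][cH:4]o[cH:5]1`, the trimethylsilyl member `C[Si](C)(C)[c:3]1[cH:9][cH:4]o[cH:5]1` and the methoxy member `CO[c:3]1[cH:9][cH:4]o[cH:5]1`. In all four the reacting atoms form the same ring of six, and the varied group is attached directly to one of those atoms. C3 lies between C5 and C9: it is bonded to C5, which takes up the new bond to C7, and it stands two bonds away from C4, which takes up the new bond to O6. In every product the group remains on C3, now a carbon of the new double bond to C9.

The drawings also allow the members to be sorted by the atom that links the group to C3. In the phenyl and trimethylsilyl members that atom belongs to the carbon column of the periodic table, carbon in one and silicon in the other. In the bromo and methoxy members it is bromine and oxygen respectively, two atoms from other columns. Two matters remain open, and the drawings settle neither. How high is the barrier in each member? And which other quantity changes along with it from one member to the next?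

Here the level is ωB97M-V/def2-TZVP//B3LYP-D3(BJ)/def2-SVP in the gas phase, energies are told in electronic energy and a barrier is measured from the separated molecules, save where something else is named. The four members line up, in rising order of the barrier in electronic energy above the separated molecules at ωB97M-V/def2-TZVP//B3LYP-D3(BJ)/def2-SVP in the gas phase: the methoxy member, 11.8 kcal/mol; the phenyl member, 14.9 kcal/mol; the trimethylsilyl member, 16.7 kcal/mol, and the bromo member, 16.9 kcal/mol, about the same. Between them lies a range of 5.1 kcal/mol between the lowest and the highest value of the barrier in electronic energy above the separated molecules at ωB97M-V/def2-TZVP//B3LYP-D3(BJ)/def2-SVP in the gas phase in the series.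

The overall change is drawn alike in all four: a five-membered ring with two double bonds and a separate aldehyde become one bicyclic product, with a single carbon-carbon double bond left where the diene was. The energy of that change is the first quantity to examine. The calculation gives a reaction energy of -7.6 kcal/mol in electronic energy between the separate, relaxed molecules of the two sides at ωB97M-V/def2-TZVP//B3LYP-D3(BJ)/def2-SVP in the gas phase for the phenyl member. Beside it stands a reaction energy of -7.0 kcal/mol in electronic energy between the separate, relaxed molecules of the two sides at ωB97M-V/def2-TZVP//B3LYP-D3(BJ)/def2-SVP in the gas phase for the bromo member. Next comes a reaction energy of -6.5 kcal/mol in electronic energy between the separate, relaxed molecules of the two sides at ωB97M-V/def2-TZVP//B3LYP-D3(BJ)/def2-SVP in the gas phase for the trimethylsilyl member. The remaining diene has a reaction energy of -11.4 kcal/mol in electronic energy between the separate, relaxed molecules of the two sides at ωB97M-V/def2-TZVP//B3LYP-D3(BJ)/def2-SVP in the gas phase for the methoxy member.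

Does the reaction energy go along with the barrier here?

Among the four members, in every pair that differs in both, the lower barrier in electronic energy above the separated molecules at ωB97M-V/def2-TZVP//B3LYP-D3(BJ)/def2-SVP in the gas phase goes with the lower reaction energy between the separate, relaxed molecules of the two sides; in one further pair the barrier differs though the reaction energy does not.

The geometry of the saddle points comes next. Each one holds the two forming bonds, C5-C7 and C4-O6, at distances that can be compared across the members. The optimised structures show lengths of 1.82 Å for C5-C7 and 2.10 Å for C4-O6 at the transition state of the phenyl member and lengths of 1.84 Å for C5-C7 and 2.08 Å for C4-O6 at the transition state of the bromo member. Alongside these stand lengths of 1.83 Å for C5-C7 and 2.06 Å for C4-O6 at the transition state of the trimethylsilyl member and lengths of 1.81 Å for C5-C7 and 2.15 Å for C4-O6 at the transition state of the methoxy member.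

And the C4-O6 distance at the transition state, does it go along with the barrier?

Among the four members, in every pair that differs in both, the lower barrier in electronic energy above the separated molecules at ωB97M-V/def2-TZVP//B3LYP-D3(BJ)/def2-SVP in the gas phase goes with the longer C4-O6 distance at the transition state; in one further pair the barrier differs though that distance does not.

By bond order is meant the Wiberg bond order in the IAO basis, at B3LYP-D3(BJ)/def2-SVP. Where on the path do these saddle points lie? Across the series, the transition state is central in all four members. Which of the two new bonds has come further? C5-C7 has made 65% of its change in bond order at the transition state of the phenyl member, and C4-O6 has made 36% of its change in bond order. For that same structure, at the transition state of the phenyl member, C4-O6 is less advanced than C5-C7. Next, C5-C7 has made 63% of its change in bond order at the transition state of the bromo member, while C4-O6 has made 36% of its change in bond order. Then, C5-C7 has made 64% of its change in bond order at the transition state of the trimethylsilyl member, and C4-O6 has made 38% of its change in bond order. The remaining diene brings the account to its close: C5-C7 has made 65% of its change in bond order at the transition state of the methoxy member, and C4-O6 has made 32% of its change in bond order. For this structure too, C5-C7 is further along than C4-O6 at the transition state of the methoxy member.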